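`CCCCC#C[C@H](O)[C@@]12C[C@@H]3[C@H](C)CC[C@H]3[C@@]3(C=O)C[C@@H]1C=C(C(C)C)[C:5]23.COC(=O)[CH:2]=[CH2:4]`

How far apart do C5 and C4 stand at the saddle point, and what does reaching it cost? I write the step down: `CCCCC#C[C@H](O)[C@@]12C[C@@H]3[C@H](C)CC[C@H]3[C@@]3(C=O)C[C@@H]1C=C(C(C)C)[C:5]23.COC(=O)[CH:2]=[CH2:4]>>CCCCC#C[C@H](O)[C@@]12C[C@@H]3[C@H](C)CC[C@H]3[C@@]3(C=O)C[C@@H]1C=C(C(C)C)[C@@:5]23[CH2:4][CH:2]C(=O)OC`. The drawing shows an addition of a carbon radical to an alkene that carries an acceptor group.

I read the substrate. C5 carries no hydrogen. It is bonded to three carbons. One is an alkene carbon that bears the isopropyl group. One bears the aldehyde group. One bears the side chain with the hydroxyl group and the triple bond. Now the methyl acrylate. C4 is its methylene end. C2 bears the ester group.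

I list the changes. One bond forms, C5-C4. Nothing breaks as drawn. C4-C2 becomes single. In the product C5 holds four carbons, and the open valence sits on C2, next to the ester group.

That leaves my questions. How long is the forming bond at the transition state? How far has C4-C2 stretched there? How high does the barrier lie? Where does the step finish?

I begin with the double bond: a C4-C2 distance of 1.33 Å in the path's first minimum. The calculation shows C5-C4 at 2.39 Å in the transition structure, beside C4-C2 of length 1.35 Å in the transition state. For comparison, I set down a C5-C4 distance of 1.55 Å at the product end of the path and a C4-C2 distance of 1.48 Å at the path's product end.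

Now I need an energy, and I fix its terms: the zero is the complex of the two partners, with gas-phase free energy (298 K and 1 atm, low modes after Grimme). Both geometries and energies come from OrbMol v2 (a neural network potential). How high, then? The climb comes out as a barrier of 3.2 kcal/mol. The step closes with a -28.5 kcal/mol reaction energy, from start to end of the path. The barrier is counted from a single conformer and arrangement of the partners, and a lower one is not ruled out. The potential imitates ωB97M-V with def2-TZVPD.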